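How high is the barrier for this step? Here is the drawing to work from: `[Pd+:3]<-1<-2(<-[CH2:4]=[CH:2]1C(OC)=O)([c:1]1ccc3nc(-c4ccc(O)cc4)cc(c3c1)-c1ccccc1)<-[P:5](C)(CC[P:6]2(C)C)C>>[Pd+:3]<-1<-2<-3([C@@H:2]([CH2:4][c:1]14[cH]2c1c(cc(-c2ccc(O)cc2)nc1cc4)-c1ccccc1)C(OC)=O)<-[P:6](C)(C)CC[P:5]3(C)C`. The step is the shift of an aryl carbon from cationic palladium to a bound alkene. Start at the metal: Pd3 holds the aryl group through C1 and the acrylate through both alkene carbons, C2 and C4. Energies and geometries come from the neural network potential OrbMol v2. In the starting complex Pd3 bears bis(dimethylphosphino)ethane. C4 is the terminal methylene carbon, and C2 carries the methyl ester. The aryl group is a quinoline, attached through C1 on its benzo ring, with a phenyl group and a hydroxyphenyl group on its pyridine ring. Only this one step of the cycle was computed. The whole holds one positive charge in all, and the counterion was left out. In the drawing C1-C4 forms while Pd3-C4 breaks and Pd3-C1 loosens. At the start C1 stands across Pd3 from P5, at the end C2 from P6, and no rearranged form was examined. The alkene starts in the plane of the other ligands, so no turn from an upright form is in the barrier. At the end the ring that moved is held side-on by Pd3, through C1 and a neighbouring carbon, drawn as two arrows.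

The forecaster had the drawing, the kind of step, the method and a note on the starting form, and no number. The forecaster took the chelating diphosphine, with its methyl groups and tight bite, to stay on the metal without adding much crowding, and counted it a strong donor whose P5 weakened the metal-aryl bond and helped the aryl group leave. It saw little rotation needed before the aryl group moved. It put the new bond at C4, the unsubstituted end of an electron-poor alkene and a good acceptor, leaving the metal on C2 beside the ester, where the electron-withdrawing group steadied the metal-carbon bond. It pictured a compact saddle, with the quinoline pi system keeping contact with the metal during the shift and the remote phenol and phenyl groups doing little, and it settled on a moderate barrier, given a cationic metal that held the alkene well and an aryl group that migrated easily. It judged the step clearly downhill, as an alkene pi bond gave way to a carbon-carbon sigma bond, though the side-on contact left in the product was weaker than the alkene's hold and cost some aromatic character, which trimmed the net release. For the saddle it expected the forming bond to be well advanced and the metal-ipso bond to stretch only a little, as the ipso carbon stayed bridged.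

On to the calculation. OrbMol v2 imitates ωB97M-V/def2-TZVPD; a small network trained at that level on like steps corrected the electronic energies. Energies first, then distances. Energies are gas-phase electronic energy, measured from the first minimum. The profile comes out with a 4.8 kcal/mol barrier. The barrier rests on a single initial conformer. The forecast of 14.0 kcal/mol for the barrier lay 9.2 kcal/mol too high. Counted from the start, the final form is 27.8 kcal/mol lower. The same profile gives 32.6 kcal/mol for the reverse step. The guess for end minus start, -15.0 kcal/mol, ended up 12.8 kcal/mol too high.

Now the distances. At the saddle point C1-C4 is 2.09 Å; it is 2.65 Å before the step and 1.52 Å after the step. On C1-C4 at the transition state the forecaster named 2.00 Å, which is 0.09 Å too short. Pd3-C1 moves from 2.07 Å before the step to 2.13 Å in the transition structure. The guess for Pd3-C1 in the transition structure, 2.12 Å, was 0.01 Å too short. Pd3-C4 is 2.34 Å before the step, 2.33 Å at the transition state and 2.74 Å after the step. C2-C4 is 1.36 Å before the step, 1.42 Å at the saddle and 1.53 Å after the step. At the transition state Pd3-C2 is 2.14 Å, after the step 2.09 Å. Before the step Pd3-P5 is 2.37 Å, at the saddle point 2.29 Å, after the step 2.25 Å. Before the step Pd3-P6 is 2.26 Å, at the transition state 2.29 Å, after the step 2.36 Å.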